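`CC(C)O[c:8]1nc[cH:3][n:4][n:9]1.FC(F)C[C:7]#[CH:2]`

The bonds on the board are C8-C7 and C3-C2, which form, and C8-N9 and N4-C3, which break, in `CC(C)O[c:8]1nc[cH:3][n:4][n:9]1.FC(F)C[C:7]#[CH:2]>>CC(C)O[c:8]1nc[cH:3][cH:2][c:7]1CC(F)F.[N:4]#[N:9]`. The step drawn here, read from left to right, is a Diels-Alder reaction of a triazine or pyridazine with an alkyne in which dinitrogen leaves in the same kinetic step. From the saddle point the path followed at this level leads down to the aromatic ring and dinitrogen and passes the bicyclic adduct's geometry without stopping at a minimum. To keep the names straight, partner A is `CC(C)O[c:8]1nc[cH:3][n:4][n:9]1`, which bears C3, N4, C8 and N9, and partner B is `[CH:2]#[C:7]CC(F)F`, which bears C2 and C7.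

Partner A is a six-membered ring with three nitrogens. Its C8 carries an isopropoxy group and its C3 carries a hydrogen, while N4 and N9 are neighbours that leave as dinitrogen. Partner B has a terminal triple bond: C2 bears a hydrogen and C7 bears the difluoroethyl chain. So the two substituted carbons, C8 and C7, meet each other, and the two carbons with hydrogen, C3 and C2, meet each other.

That leaves us with questions. Do the two new bonds grow at one pace? Where do the ring bonds stand when the carbons meet? Let us go to the saddle point, where the optimised structure has C8-C7 at 2.30 Å and C3-C2 at 2.01 Å and C8-N9 at 1.39 Å and N4-C3 at 1.39 Å at the transition state. For scale, the ring bonds start with C8-N9 at 1.35 Å at the reactant end of the path and N4-C3 at 1.34 Å. The new bonds finish with C8-C7 at 1.42 Å at the product end of the path and C3-C2 at 1.40 Å.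

How far has each bond come? To say that, we count in bond orders: bond orders are Wiberg bond orders in the IAO basis and charges are IAO charges, at B3LYP-D3(BJ)/def2-SVP. On the forming side, C3-C2 has made 31% of its change in bond order at the transition state, and C8-C7 has made 21% of its change in bond order. On the breaking side, C8-N9 has made 12% of its change in bond order, and N4-C3 has made 17% of its change in bond order. On average the four forming and breaking bonds stand at 20% of their change in bond order, and this is an early transition state. As for the sequence, along the path C3-C2 changes before C8-N9, and along the path C8-C7 changes before N4-C3. The path runs in two stages through a single transition state, with no minimum between them.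

Which pair of frontier orbitals stands nearer? In the calculation, the gap from the HOMO of partner B to the LUMO of partner A at B3LYP-D3(BJ)/def2-SVP, 5.7 eV, is smaller than the gap from the HOMO of partner A to the LUMO of partner B at B3LYP-D3(BJ)/def2-SVP, 7.0 eV.

Now the energies. Unless something else is named, an energy here is an electronic energy at ωB97M-V/def2-TZVP on geometries from B3LYP-D3(BJ)/def2-SVP in the gas phase and a barrier is counted from the separated molecules. What does it cost to bend each partner into shape? Here, the electronic distortion energy of partner A at B3LYP-D3(BJ)/def2-SVP in the gas phase, 22.2 kcal/mol, is larger than that of partner B, 13.9 kcal/mol. Against that cost stands an electronic interaction energy of -15.2 kcal/mol between the two distorted partners at the transition state at B3LYP-D3(BJ)/def2-SVP in the gas phase.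

How high is the climb? The calculation gives a barrier of 25.2 kcal/mol in electronic energy above the separated molecules at ωB97M-V/def2-TZVP//B3LYP-D3(BJ)/def2-SVP in the gas phase. And where does the step end? For the whole step, we have a reaction energy that comes to -102.0 kcal/mol in electronic energy between the separate, relaxed molecules of the two sides at ωB97M-V/def2-TZVP//B3LYP-D3(BJ)/def2-SVP in the gas phase.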